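`C[C:6]([O:3][C@H:4](c1cccc(C(F)(F)F)c1)[CH:9]=[CH2:8])=[NH:7]`

The forecaster's eye would go at once to the aryl ring on C4. Here is the drawing that it saw: `C[C:6]([O:3][C@H:4](c1cccc(C(F)(F)F)c1)[CH:9]=[CH2:8])=[NH:7]>>C[C:6](=[O:3])[NH:7][CH2:8]/[CH:9]=[CH:4]\c1cccc(C(F)(F)F)c1`. As drawn, from left to right, this step is a [3,3]-sigmatropic rearrangement of an allylic imidate to an amide (the Overman type). What can you read off before any number exists? In the reactant O3 links C6 to C4, and C6 carries a methyl group and a double bond to N7. C4 carries the aryl ring, with its trifluoromethyl group in the meta position, and also the vinyl unit made of C9 and C8. On the way to the product O3-C4 breaks and N7-C8 forms. C6-O3 rises to a double bond, and N7-C6 drops to a single bond. C4-C9 rises to a double bond, and C9-C8 drops to a single bond.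

What did the forecaster make of that aryl ring? It reasoned that positive character on C4 would spread into the ring as O3-C4 lengthened. The forecaster thought the trifluoromethyl group would temper this somewhat. It concluded that the cleavage should still run ahead of the bond formation. Both changing bonds would stretch beyond normal single bonds, and O3-C4 would be the longer of the two. The transition state as a whole should be central. The cis alkene of the product should push the aryl group into a pseudo-axial seat in the chair, and that should add to the barrier of a simple imidate. The forecaster expected a barrier typical of an imidate rearrangement.

Now to the calculation. What kind of point are you looking at? The saddle point carries a single imaginary frequency of 427i cm-1, and its reacting atoms form a ring of six atoms in a chair. Look at what moves in that mode. Of the stretching of the two forming and breaking bonds in the imaginary mode, N7-C8 makes up 50%.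

Take the breaking bond. The optimised structure takes you from an O3-C4 distance of 1.44 Å at the reactant end of the path to an O3-C4 distance of 1.94 Å at the transition state. The forecast of 2.15 Å for O3-C4 was 0.21 Å too long.

And the forming bond? Set an N7-C8 distance of 1.45 Å at the product end of the path beside an N7-C8 distance of 2.21 Å at the transition state. The forecast of 2.05 Å for N7-C8 was 0.16 Å too short.

How far have the bonds come? You need a yardstick for that: bond orders are Wiberg bond orders in the IAO basis and charges are IAO charges, at B3LYP-D3(BJ)/def2-SVP. The two bonds in question stand at a bond order of 0.30 for N7-C8 at the transition state and a bond order of 0.40 for O3-C4. On the imidate side of the ring you find a bond order of 1.32 for C6-O3 and a bond order of 1.57 for N7-C6. On the carbon side you find a bond order of 1.33 for C4-C9 and a bond order of 1.56 for C9-C8. Measured as progress, N7-C8 has covered 29% of the way to its product bond order, and O3-C4 has covered 56% of the way to its product bond order. The two forming and breaking bonds have made 43% of their change in bond order on average. The blind forecast that the transition state would be central holds: this is a central transition state. O3-C4 is further along than N7-C8 at the transition state. As for the sequence, along the path O3-C4 changes before N7-C8, and the path runs in one stage.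

What does all this cost in energy? Here is the convention: unless something else is named, barriers are counted from the reactant at its lowest located minimum and given in free energy (low modes after Grimme, 1 atm), in the gas phase, at ωB97M-V/def2-TZVP//B3LYP-D3(BJ)/def2-SVP. The step as a whole carries a reaction energy that comes to -15.3 kcal/mol in free energy (low modes after Grimme, 1 atm) between the reactant and the product, each at its lowest located minimum at ωB97M-V/def2-TZVP//B3LYP-D3(BJ)/def2-SVP in the gas phase. For the climb to the saddle point, the calculation gives a barrier of 41.1 kcal/mol in free energy (low modes after Grimme, 1 atm) above the reactant at its lowest located minimum at ωB97M-V/def2-TZVP//B3LYP-D3(BJ)/def2-SVP in the gas phase. The blind forecast of 27.0 kcal/mol for the barrier in free energy (low modes after Grimme, 1 atm) above the reactant at its lowest located minimum at ωB97M-V/def2-TZVP//B3LYP-D3(BJ)/def2-SVP in the gas phase was 14.1 kcal/mol too low.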